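`C[N+:1](=[CH2:9])[N-:8]C(=O)C(F)(F)F.Clc1ccc([C:4]#[CH:5])cc1`

Let us put on the board what has to happen: two bonds have to be made, C9-C5 and N8-C4, and no bond has to be broken outright. Here is the reaction as drawn: `C[N+:1](=[CH2:9])[N-:8]C(=O)C(F)(F)F.Clc1ccc([C:4]#[CH:5])cc1>>C[N:1]1[CH2:9][CH:5]=[C:4](c2ccc(Cl)cc2)[N:8]1C(=O)C(F)(F)F`. As drawn, from left to right, this step is a 1,3-dipolar cycloaddition of an azomethine imine to an alkyne.

Now we read the drawing atom by atom. In `C[N+:1](=[CH2:9])[N-:8]C(=O)C(F)(F)F` the nitrogen N1 carries a methyl group and the formal positive charge, and it is double-bonded to the methylene carbon C9. N1 is also bonded to N8, which carries the formal negative charge and the trifluoroacetyl group. In `Clc1ccc([C:4]#[CH:5])cc1` the two alkyne carbons differ: C4 bears the chlorophenyl ring and C5 bears a hydrogen. So the drawing pairs the methylene end C9 with the hydrogen-bearing carbon C5, and the negatively charged nitrogen N8 with the aryl-bearing carbon C4.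

The drawing changes two other bonds as well. C9-N1 drops to a single bond. C5-C4 is drawn triple in the alkyne and double in the product. The product as drawn, `CN1CC=C(c2ccc(Cl)cc2)N1C(=O)C(F)(F)F`, has a five-membered ring.

We need two conventions for the path. Unless the sentence names something else, read every energy as electronic energy at B3LYP-D3(BJ)/def2-SVP in the gas phase and every barrier as measured from the complex of the two partners. By bond order is meant the Wiberg bond order in the IAO basis, by charge the IAO charge.

With these on the board we can take up the path itself. Where does the transition state lie? The transition state is reached at 21% of the stretch of the path in which the bonds change. At that point we look at the pair C9 and C5 and at the pair N8 and C4. Once 21% of the stretch of the path in which the bonds change lies behind, the electronic energy at B3LYP-D3(BJ)/def2-SVP in the gas phase has come to 13.0 kcal/mol above the complex of the two partners; C9-C5 measures 2.00 Å (bond order 0.43), N8-C4 measures 2.93 Å (0.09).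

How high is the barrier? The calculation finds a barrier of 13.0 kcal/mol at B3LYP-D3(BJ)/def2-SVP in the gas phase, in electronic energy, above the complex of the two partners. Beside it stands a barrier of 19.0 kcal/mol at ωB97M-V/def2-TZVP//B3LYP-D3(BJ)/def2-SVP in the gas phase, in electronic energy, above the complex of the two partners.

How far have the bond changes come at the transition state? Judged by how far the bond changes have come at the transition state, 25% on average (under 40% early, over 60% late), the transition state is early; the per cent of the stretch says where it lies on the way, which is another measure. Which of C9-C5 and N8-C4 has come further there? At the transition state, C9-C5 is further along than N8-C4.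

Do the two new bonds change together, or one and then the other? Along the path N8-C4 lags behind C9-C5. Bond by bond, C9-C5 is half changed at 23% of the stretch of the path in which the bonds change, and N8-C4 is half changed at 72% of that stretch. The path runs in two stages through a single transition state, with no minimum between them.

We look again at N8 and C4, with C9 and C5 beside them. Once 98% of the stretch of the path in which the bonds change lies behind, the electronic energy at B3LYP-D3(BJ)/def2-SVP in the gas phase has come to 25.3 kcal/mol below the complex of the two partners; C9-C5 measures 1.52 Å (bond order 1.01), N8-C4 measures 1.50 Å (0.93). At 98% of that stretch the path is not yet at its end: the energy there lies 18.7 kcal/mol above the minimum at the product end of the path. For the step as a whole we have a reaction energy of -44.0 kcal/mol at B3LYP-D3(BJ)/def2-SVP in the gas phase, in electronic energy, between the minima at the two ends of the path.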